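The case begins with `CC(N)C(N)C=O`, an acyclic amino aldehyde, written with labels as `N[CH:1]([CH:7]=[O:6])[CH:4]([NH2:2])[CH3:9]`. As drawn, the formyl carbon C7 is doubly bonded to O6 and singly bonded to C1. C1 bears an unlabelled amino group and is bonded to C4. C4 bears the amino nitrogen N2 and the methyl carbon C9, and H9 is one of the three hydrogens on C9. Counted along the skeleton, O6, C7, C1, C4, C9 and H9 make a string of six atoms, with the carbonyl oxygen at one terminus and a methyl hydrogen at the opposite one. The opening step works on exactly this string: in step 1 O6-H9 forms and C9-H9 and C1-C4 break.

The product side of this step is two molecules, `N/C=C\O` and `[CH2:9]=[CH:4][NH2:2]`. One of them, `N/[CH:1]=[CH:7]\[OH:6]`, holds C1, C7 and O6. Its oxygen is a hydroxyl oxygen carrying H9, and the unlabelled amino group stands on C1. Its partner, `[NH2:2][CH:4]=[CH2:9]`, holds C4, C9 and N2. The drawings also show what has become of the bonds that lie between the three named changes. C1-C7 rises to a double bond, C4-C9 rises to a double bond, and C7-O6 drops to a single bond. The aldehyde of the reactant has thus given an amino-substituted enol, and the remainder of the skeleton an enamine.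

What is available for each step is three structures: reactant side, saddle point, product side. At the saddle point of the first step the reacting atoms form a ring of six atoms. Where does H9 sit between C9 and O6 in that picture, and what is left of the carbon-carbon bond that breaks? A word on the measures used from here on: the bond orders are of Wiberg's kind, in the IAO basis and the charges are IAO charges, at B3LYP-D3(BJ)/def2-SVP on the data set's geometries. The optimised structure has lengths of 1.42 Å for O6-H9 and 1.24 Å for C9-H9 and 3.02 Å for C1-C4 at the saddle point of step 1. The three bonds that form or break carry a bond order of 0.29 for O6-H9, a bond order of 0.59 for C9-H9 and a bond order of 0.12 for C1-C4. Around the rest of the ring the calculation finds a bond order of 1.27 for C4-C9, a bond order of 1.58 for C1-C7 and a bond order of 1.28 for C7-O6.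

Labels run through the whole chain; which of several like atoms carries a label into the next step is our convention and no finding.

The second step has the two molecules `[CH2:9]=[CH:4][NH2:2]` and `N/[CH:1]=[CH:7]\[OH:6]` as its reactant side. In the enamine N2 is bonded to C4, and in the enol C1 and C7 share the double bond. In step 2 C1-C4 and C7-N2 form and N2-C4 breaks. The product is one molecule, `C=C[C@@H](N)[C@H](N)O`, with labels `N[C@@H:1]([C@@H:7]([OH:6])[NH2:2])[CH:4]=[CH2:9]`. Read off the drawing, C4 is bonded to C1 and N2 stands on C7. C4 has kept its double bond to C9, and the two carbons form a vinyl group on C1. C7-C1 drops to a single bond. C7 bears the hydroxyl group and N2 side by side, a carbon with both an oxygen and a nitrogen on it, and C1 bears the unlabelled amino group. Both C1 and C7 are drawn as stereocentres. Set side by side, the two sides of this step differ in where N2 is attached and in what C4 is attached to.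

At this saddle point the reacting atoms form a ring of four atoms, made up of C1, C4, N2 and C7. How far have the two forming bonds come in that picture, and how much of the breaking bond remains? The computed geometry has lengths of 1.64 Å for C1-C4 and 1.96 Å for C7-N2 and 1.55 Å for N2-C4 at the saddle point of step 2. To these lengths belong a bond order of 0.80 for C1-C4, a bond order of 0.48 for C7-N2 and a bond order of 0.83 for N2-C4. The former double bond of the enol stands at a bond order of 1.04 for C7-C1.

From the first structure to the last, by the labels: O6-H9 and C7-N2 are there at the end and were not at the start; C9-H9 and N2-C4 were there at the start and are not at the end; C1-C4 breaks and forms again on the way.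

What does the energy profile of this chain of steps look like as a whole?

All energies here are electronic energies, without zero-point or thermal corrections, at B3LYP-D3/TZVP in the gas phase; a barrier counts from the side before its step, each molecule optimised on its own. The energies are the RGD1 data set's own, at B3LYP-D3/TZVP; the set tied each saddle point to its reaction by a trained classifier and reports no path followed from any of them at a DFT level; bond orders and charges are ours, at B3LYP-D3(BJ)/def2-SVP on its geometries. This chain is our joining of separate entries of the data set: one entry's product side is the next entry's reactant side, and its energies in the two entries agree within 0.05 kcal/mol. Whether a molecule would take this road is not something that the numbers say. Step by step, in kcal/mol from the starting molecule, a minus sign for below: barrier 36.0, saddle point 36.0, products 27.6; barrier 54.3, saddle point 81.9, product 7.8.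

Two measures of such a profile can be set side by side here: the largest barrier is step 2's, 54.3 kcal/mol; the largest rise, 81.9 kcal/mol, runs from the starting molecule to step 2's saddle point; both end at that saddle point: judged by electronic energy, no step of this chain is called the slowest. As for that rise, the largest rise of this chain, 81.9 kcal/mol, runs from the starting molecule to the saddle point of step 2. The height of this saddle point is composed as follows: the saddle point of step 2 lies 81.9 kcal/mol above the starting molecule: the products of step 1 lie 27.6 kcal/mol above the starting molecule, and step 2's barrier of 54.3 kcal/mol comes on top of that. For the last structure, the end of this chain lies 7.8 kcal/mol above the starting molecule. For the pair of molecules that stands between the two steps, from the products of step 1 it is 8.4 kcal/mol back over step 1's saddle point and 54.3 kcal/mol on over step 2's: the way back is the lower one. As to the top of the profile, no point of this chain lies higher than the saddle point of step 2, 81.9 kcal/mol above the starting molecule.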